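Study notes, groups first, on `FC(F)(F)O[CH2:9][C:2][Cl:7]>>FC(F)(F)O/[CH:9]=[CH:2]\[Cl:7]`: the carbene carbon C2 carries the chlorine Cl7, and the neighbouring carbon C9 carries a trifluoromethoxy group through its oxygen. The step drawn here, read from left to right, is a 1,2-shift of hydrogen in a singlet carbene. On the left stands the carbene, with C2 drawn holding no hydrogen and C9 a saturated carbon holding two, one of them H9. On the right stands an alkene, a vinyl ether with a chlorine at the far end of its double bond, drawn with the oxygen and Cl7 cis to each other. H9 is the atom that changes partner: the H9-C9 bond breaks and the H9-C2 bond forms. That puts one hydrogen on each of the two carbons in the drawn product. C9-C2 rises to a double bond. The ether oxygen now stands on an alkene carbon, C9, and Cl7 stands on the other alkene carbon, C2. A single level serves throughout, B3LYP-D3(BJ)/def2-SVP in the gas phase, for geometries and harmonic frequencies too; throughout this class one molecule becomes another; both reaction energies are differences between the reactant and the product, each at its lowest located minimum, product side less reactant side. The correction of this step is +1.5 kcal/mol: its reaction energy is -60.0 kcal/mol in electronic energy and -58.5 kcal/mol with zero-point energy. Every vibration keeps some energy even at absolute zero, its zero-point energy; as many molecules leave as entered, and what changes is how stiff the vibrations are. For the 14,077 computed steps of whatever class in which one molecule becomes another, the largest with 26 non-hydrogen atoms, the correction has a median of 0.0 kcal/mol, and four in five lie between -0.9 kcal/mol and +1.8 kcal/mol; without a class to go by, the estimate is the electronic reaction energy itself, give or take 1.8 kcal/mol. The 117 steps counted for this class have their median correction at +1.6 kcal/mol, and four in five of the corrections lie between +0.8 kcal/mol and +2.0 kcal/mol; this step's own correction lies inside that range. The class's rule gives a further step's reaction energy with zero-point energy as its electronic reaction energy plus 1.6 kcal/mol, give or take 0.8 kcal/mol (how far that range reaches from its median); such a margin covers the correction alone and says nothing of how accurate either reaction energy is. On this step the coarser rule adds nothing: -60.0 kcal/mol against -58.5 kcal/mol computed, 1.5 kcal/mol apart, inside the coarser rule's margin of 1.8 kcal/mol. Worked with the class's median, -60.0 kcal/mol plus 1.6 kcal/mol comes to -58.4 kcal/mol, 0.1 kcal/mol from the computed -58.5 kcal/mol, inside the class's margin of 0.8 kcal/mol; on this step the class's rule is the closer of the two.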